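A: In `COc1cc([C:5](=[CH2:4])c2cscc2)cc(OC)c1OC.C[CH:6]C>>O(c1c(OC)c(cc([C:5](c2ccsc2)[CH2:4][CH:6](C)C)c1)OC)C`, C5 carries a thiophene ring and a trimethoxyphenyl ring, C4 is a methylene carbon, and C6 is the radical carbon with two methyl groups.

The step is an attack of a carbon radical at the methylene end of a vinyl arene.

B: Which bonds change?

A: C4-C6 forms, and C4-C5 drops to a single bond.

B: What would one expect from the structures alone?

A: The forecaster reasoned that the new unpaired electron would spread over both rings on C5. It expected a strongly exothermic step with an early transition state and a long C4-C6 distance. It thought the two rings would give the isopropyl radical no polar help.

B: What would that mean for the barrier?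

A: The forecaster argued that dispersion should hold the radical against the substrate. It reasoned that part of this binding would be lost at the transition state and that this loss would raise the barrier.

B: Now the saddle point. How long is the forming bond?

A: The optimised structure has a C4-C6 distance of 2.36 Å in the transition state. The forecast of 2.33 Å for C4-C6 ended up 0.03 Å too short.

B: And the carbon-carbon double bond of the substrate?

A: The calculation sets C4-C5 at 1.33 Å at the path's reactant end beside C4-C5 at 1.36 Å in the transition structure, and the product side shows C4-C5 measuring 1.50 Å at the product end.

B: How large is the barrier?

A: Counting starts at the complex of both partners, with gas-phase electronic energy. Both energies and geometries were computed with OrbMol v2 (a neural network potential). The climb comes out as a 3.9 kcal/mol barrier. The blind forecast of 7.0 kcal/mol for the barrier turned out 3.1 kcal/mol too high. The barrier starts from one conformer and arrangement of the partners, and a lower one is not ruled out.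

B: And the energy of the whole step?

A: Computed, this step has a reaction energy of -33.6 kcal/mol between the path's two minima. The potential stands in for ωB97M-V with def2-TZVPD.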